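Question: for the fragmentation `C[N:5]([CH3:9])[CH2:8][C:6](N)=O>>C[N+:5](=[CH2:9])[CH2-:8].N[CH:6]=O`, how high is the barrier, and how much does that number move when the level of theory is changed while the structures are kept?

Answer. Start from the reactant `C[N:5]([CH3:9])[CH2:8][C:6](N)=O` as drawn. N5 is a tertiary amine nitrogen that carries two methyl groups and the methylene carbon C8. One of the methyl groups is C9, and H9 is one of its hydrogen atoms. C8 is bonded to the carbonyl carbon C6, which bears an oxygen atom and an amino group. The products are `C[N+:5](=[CH2:9])[CH2-:8]` and `N[CH:6]=O`. In the nitrogen fragment N5 has a formal positive charge and C8 a formal negative charge, and C9 is drawn with a double bond to N5. In the other fragment C6 keeps its oxygen atom and its amino group and now holds the former H9.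

Four bonds have to change as drawn. C8-C6 breaks, which frees the amide carbon from the amine part. C9-H9 breaks, and C6-H9 forms, so the hydrogen atom passes from the methyl carbon to the carbonyl carbon. C9-N5 rises to a double bond. At the saddle point the reacting atoms N5, C9, H9, C6 and C8 form a ring of five atoms.

What does this transfer cost, and what does the separated pair cost against the reactant? An energy needs a convention, which is this: barriers are counted from the minimum at the reactant end of the path; unless something else is named they are given in electronic energy, in the gas phase, at B3LYP-D3(BJ)/def2-SVP. The saddle point and the minima on both sides of it were optimised at B3LYP-D3(BJ)/def2-SVP, and every other level is a single point on those structures. For the step the calculation gives a reaction energy of 45.0 kcal/mol in electronic energy between the minima at the two ends of the path at B3LYP-D3(BJ)/def2-SVP in the gas phase.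

How does the barrier read at each of the three levels? The calculation finds that with the saddle point and the minima on both sides kept as optimised at B3LYP-D3(BJ)/def2-SVP, the barrier in electronic energy above the minimum at the reactant end of the path in the gas phase comes to 66.2 kcal/mol at B3LYP-D3(BJ)/def2-SVP, 66.8 kcal/mol at B3LYP/def2-SVP and 71.4 kcal/mol at ωB97M-V/def2-TZVP.

What does the dispersion term alone do to it? Here at B3LYP-D3(BJ)/def2-SVP, in electronic energy, the D3(BJ) dispersion term moves the barrier, counted from the minimum at the reactant end of the path, by 0.6 kcal/mol, which counts as about the same. The reaction energy goes with it, and the calculation gives a reaction energy of 43.7 kcal/mol in electronic energy between the minima at the two ends of the path at B3LYP/def2-SVP//B3LYP-D3(BJ)/def2-SVP in the gas phase.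

Next comes the remaining level, for which the calculation gives a reaction energy of 49.3 kcal/mol in electronic energy between the minima at the two ends of the path at ωB97M-V/def2-TZVP//B3LYP-D3(BJ)/def2-SVP in the gas phase. For the climb to the saddle point, in electronic energy in the gas phase, the change from B3LYP-D3(BJ)/def2-SVP to ωB97M-V/def2-TZVP//B3LYP-D3(BJ)/def2-SVP raises the barrier, counted from the minimum at the reactant end of the path, by 5.2 kcal/mol.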